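Problem. The reactant `CCNC(C=O)OC` is taken to split into an imine and an ether: `C[O:8][CH:2](C=O)[NH:6][CH2:7]C>>[H]/[N:6]=[CH:2]\C=O.C[O:8][CH2:7]C`. How high is the barrier above the reactant, and is the transition state early, central or late? The energies are electronic energies at B3LYP-D3/TZVP in the gas phase, each side as the set optimised it, each molecule on its own: the energies and the saddle point come from the RGD1 data set, which assigned the saddle point to this reaction with a trained classifier and reports no path followed from it at a DFT level. Ours are the bond orders (Wiberg, IAO basis) and the IAO charges, at B3LYP-D3(BJ)/def2-SVP on the set's geometries.

Solution. Read the drawn structures. In the reactant, C2 carries both the methoxy oxygen O8 and the nitrogen N6, and N6 holds the ethyl group through C7. In the products C7 sits on O8, and N6 and C2 share a double bond. That means C7-O8 forms, C7-N6 breaks and O8-C2 breaks, while C2-N6 rises to a double bond. The four labelled atoms make a ring of four at the saddle point.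

How costly should such a shift of an alkyl group be? The forecaster reasoned that O8 would have to reach C7 from nearly the same side from which N6 departs, because both hang on C2. The forecaster thought that a primary carbon would get no cation-like help. It reasoned that the nitrogen lone pair could do little to push out the methoxy group, and it expected the formyl group to be of no real aid. A very costly step was therefore expected. For the two partial bonds at C7 the forecaster pictured both as long and alike, and it reasoned that the bond to nitrogen should be somewhat the shorter of the two.

For the climb the calculation gives an 80.7 kcal/mol barrier above the reactant. On the barrier: the blind forecast of 58.0 kcal/mol for the barrier lies 22.7 kcal/mol under the calculated value. The calculation also gives a 16.6 kcal/mol reaction energy. The way back has a reverse barrier of 64.1 kcal/mol above the separate products.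

Now the geometry of the ring. The saddle point shows lengths of 2.06 Å for C7-O8 and 2.41 Å for C7-N6 and 1.58 Å for O8-C2 at the transition state. On the forming bond: the forecast of 2.10 Å for C7-O8 is 0.04 Å longer than the calculated value and counts as a hit. On the breaking bond to nitrogen: the forecast of 2.05 Å for C7-N6 is 0.36 Å shorter than the calculated value.

How far have the two breaking bonds come? At the transition state, C7-N6 is further along than O8-C2, because the bond order of C7-N6 at the transition state, 0.38, is smaller than that of O8-C2, 0.67. On the position of the saddle point: on average the three forming and breaking bonds stand at 42% of their change in bond order at the transition state, and the transition state is central.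

In short: a barrier of 80.7 kcal/mol above the reactant at B3LYP-D3/TZVP; a central transition state.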